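Look first at what sits next to the metal: `[RhH:3]<-1(<-[CH2:5]=[CH:4]1Cc1c(-c2ccsc2)oc(n1)-c1ccc(cc1)F)(<-[C-:1]#[O+])(<-[C-]#[O+])<-[P](C1CCCCC1)(C1CCCCC1)C1CCCCC1>>[Rh:3](<-[P](C1CCCCC1)(C1CCCCC1)C1CCCCC1)([C@@H:4](Cc1nc(-c2ccc(cc2)F)oc1-c1cscc1)[CH3:5])(<-[C-:1]#[O+])<-[C-]#[O+]`. In the starting complex Rh3 carries tricyclohexylphosphine and two carbon monoxide ligands. H3 and the alkene C4-C5 also sit on Rh3. An arrow marks a ligand atom that lends electrons to the metal, and neighbouring carbons with arrows are held side-on as one unit. On C4 you find a methylene link to an oxazole ring, which carries a thienyl group and a fluorophenyl group. OrbMol v2 (a neural network potential) gave both energies and geometries. What happens here? The step is an insertion of an alkene into a rhodium-hydrogen bond that gives the branched alkyl. In the drawing C5-H3 forms while Rh3-H3 and Rh3-C5 break.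

The forecaster worked from the structures, the kind of step and a remark on the starting form, with no number in hand. It took the start for a crowded hydride whose alkene had to turn and slip before H3 could reach C5, and it counted that motion inside the climb. It reasoned that the carbon monoxide ligands pulled electron density away, which made the hydride less eager to migrate but also loosened the alkene and helped it turn. It judged that the large phosphine would hinder the step, as the branched route put the metal on the substituted C4 beside the heteroaryl-methyl arm, and it placed the barrier above that of the linear route. For the end it pictured a roughly square-planar secondary alkyl, perhaps with weak agostic help, and it thought the new bonds favoured the product while the unsaturated metal and the strain of the alkyl took back much of that gain. At the transition state it saw an early geometry, with the hydride still held firmly by Rh3 and the bond from C5 to H3 still long.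

Now the calculation. At the start the alkene lies across the line from Rh3 to H3, so its turn is part of the climb. OrbMol v2 imitates ωB97M-V/def2-TZVPD, and a small network taught at this level on similar steps corrected its electronic energies. The electronic energies hold no zero-point energy, while a hydrogen moves in this step. Barriers count from the starting minimum, as gas-phase electronic energy. The step faces a 10.8 kcal/mol barrier. A single initial conformer stands behind the barrier. One arrangement of the ligands was computed. The guess for the barrier, 14.0 kcal/mol, turned out 3.2 kcal/mol too high.

And the end of the step? The second minimum sits 10.0 kcal/mol below the first. The alkyl faces a return barrier of 20.8 kcal/mol. The guess of -4.0 kcal/mol for the end minus the start proved 6.0 kcal/mol too high.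

How far has H3 travelled? C5-H3 is 1.63 Å at the saddle point and 1.09 Å at the end. The guess for C5-H3 in the transition structure, 1.62 Å, turned out 0.01 Å too short. Rh3-H3 goes from 1.56 Å at the start to 1.62 Å in the transition structure. The guess of 1.66 Å for Rh3-H3 in the transition state proved 0.04 Å too long. And the carbons? At the transition state Rh3-C5 measures 2.26 Å, and Rh3-C4 comes to 2.14 Å at the saddle point. At the saddle point the angle C4-Rh3-H3 comes to 78°, and at the transition state the angle Rh3-H3-C5 comes to 88°. C4-C5 runs from 1.39 Å through 1.42 Å at the saddle point to 1.53 Å. At the start Rh3-C1 is 1.92 Å, at the transition state 1.97 Å, at the end 1.89 Å.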